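`CCO[C:5]1=[C:8](C)[CH2:3][S:7](=O)(=O)[CH2:2]1>>CCO[C:5]([C:8](C)=[CH2:3])=[CH2:2].O=[S:7]=O`

`COC(=O)[C:5]1=[C:8](C)[CH2:3][S:7](=O)(=O)[CH2:2]1>>COC(=O)[C:5]([C:8](C)=[CH2:3])=[CH2:2].O=[S:7]=O`

The two reactions shown share their class: either one, taken from left to right as drawn, is a cheletropic loss of sulfur dioxide from a 3-sulfolene to a diene.

The ethoxy member and the methoxycarbonyl member start from the same ring skeleton. It has five atoms, C2, C3, C5, C8 and S7, with a double bond between C5 and C8, a methyl group on C8, and two oxygens on the sulfur S7. On the right-hand side each member has two separate molecules: an open-chain diene, and sulfur dioxide, which holds S7 and its two oxygens. C3-S7 breaks and C2-S7 breaks, so the ring is open. C3-C8 rises to a double bond, C5-C2 rises to a double bond, and C8-C5 drops to a single bond. The four carbons C2, C5, C8 and C3 stand in a row in the diene, with a double bond at each end of the row. The one group changed is the one on C5: the ethoxy member has an ethoxy group there, joined through its oxygen, and the methoxycarbonyl member has a methoxycarbonyl group, joined through its carbonyl carbon. On the left-hand side that group stands on a ring carbon whose own bonds change. On the right-hand side it stands on the same carbon, now an inner carbon of the diene.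

For both members the reaction energy is taken between the separate, relaxed molecules of the two sides, right-hand side less left-hand side; which member has the lower, that is the more negative, reaction energy is said only for differences above 1.0 kcal/mol; the four numbers rest on the structures optimised at B3LYP-D3(BJ)/def2-SVP; only the level changes; the reaction energies stay electronic and in the gas phase.

Taken at B3LYP/def2-SVP, the reaction energy is -1.5 kcal/mol in the ethoxy member's case and 6.3 kcal/mol in the methoxycarbonyl member's; the ethoxy member's reaction energy is the lower of the two, by 7.8 kcal/mol.

The ethoxy member has a reaction energy of 6.6 kcal/mol at B3LYP-D3(BJ)/def2-SVP, the methoxycarbonyl member one of 12.8 kcal/mol: a difference of 6.2 kcal/mol, and the ethoxy member lies lower.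

Subtracting the ethoxy member's reaction energy from the methoxycarbonyl member's gives the energy of a formal exchange: the methoxycarbonyl member's reaction forwards, the ethoxy member's backwards.

The ethoxy member's reaction energy shifts by +8.1 kcal/mol between B3LYP/def2-SVP and B3LYP-D3(BJ)/def2-SVP; the methoxycarbonyl member's shifts by +6.5 kcal/mol; the difference was +7.8 kcal/mol and becomes +6.2 kcal/mol: a change of 1.6 kcal/mol.

Within the class (438 counted pairs from 294 reactions), by size, reaction energies shift by 7.8 kcal/mol in the median and differences change by 0.4 kcal/mol; eight in ten differences change by no more than 1.1 kcal/mol; ranking is possible at B3LYP/def2-SVP for 334 pairs: at B3LYP-D3(BJ)/def2-SVP the ranking comes out the same in 312, opposite in none, too close to call in 22; the pairs counted for the class include this pair.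

For one more pair from the class, the difference at B3LYP/def2-SVP is kept as the estimate at B3LYP-D3(BJ)/def2-SVP, with 1.1 kcal/mol either way covering eight cases out of ten; the ranking is kept in 312 of 334 ranked pairs; single reaction energies are shifted at least twice as much, 7.8 kcal/mol against 0.4 kcal/mol in the median; whether either level is right in itself, these counts do not say.

Held against that rule, this pair's difference changes by 1.6 kcal/mol, outside the rule's 1.1 kcal/mol; the ranking is the same both times: the ethoxy member lies lower at B3LYP/def2-SVP and at B3LYP-D3(BJ)/def2-SVP.

How often such an estimate holds was counted on some computed cases of the class; for further cases it may hold less often.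

With the geometries unchanged, a better level, ωB97M-V/def2-TZVP, gives reaction energies of +15.1 kcal/mol for the ethoxy member and +21.9 kcal/mol for the methoxycarbonyl member.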